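Problem as set. Take the rearrangement `[H]/N=[C:2](\C)[CH:4](N)[CH:3]=[C:6]=O>>[H]/N=[C:2](\C)[C:6](=O)/[CH:3]=[CH:4]\N`. How high is the barrier, and what is the reaction energy? Convention for the answer: energies are given in electronic energy at B3LYP-D3/TZVP in the gas phase, unless something else is named, and a barrier is counted from the reactant as the data set optimised it on its own. The RGD1 data set gives the energies, at B3LYP-D3/TZVP; ours, on the set's geometries, are the bond orders and charges, at B3LYP-D3(BJ)/def2-SVP; the set assigned the saddle point to this reaction with a trained classifier, and it reports no path followed from it at a DFT level. The data set lists this step in the opposite direction: the side told here as the reactant is the one that it lists as the product, and the barrier told here is counted from the data set's own energies of the saddle point and of that side.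

Solution notes. I read the structures before anything else. In the reactant, C4 is a saturated carbon that carries an amino group, a hydrogen, the imine carbon C2 and the vinylic carbon C3. C3 is double-bonded to C6, and C6 is double-bonded to oxygen, which makes this end of the molecule a ketene. C2 carries a methyl group and the imino nitrogen. In the product, C2 sits on C6, which is now a carbonyl carbon, and the carbon-carbon double bond lies between C3 and C4, with the amino group attached to C4.

Which bonds change? C2-C4 breaks and C6-C2 forms. In the drawn structures C6-C3 drops to a single bond and C3-C4 rises to a double bond. Nothing else is touched, so the whole imine unit shifts from one terminus of the three-carbon chain to the other. The reacting atoms C2, C4, C3 and C6 make a ring of four atoms at the saddle point.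

What would one say without a computer? The forecaster reasoned that C2 should bridge the three-carbon unit at the saddle point, with the old bond stretched beyond a single bond and the new one only partly made. The forecaster thought the product should be much the more stable side, since it is conjugated throughout. From that it reasoned that the saddle point should lie closer to the reactant in bond lengths, so that the breaking bond would be the shorter of the two. On the barrier, the forecaster argued that a carbon shift through four centres should normally be costly. It expected the electrophilic ketene carbon and the donating amino group to pull the cost down into a moderate range.

Now the geometry. For the two bonds to C2 the calculation gives lengths of 2.12 Å for C2-C4 and 1.98 Å for C6-C2 at the transition state. The guess that the breaking bond would be the shorter of the two did not hold. On the breaking bond: the forecast of 2.05 Å for C2-C4 is 0.07 Å shorter than the calculated value and counts as a hit. On the forming bond: the forecast of 2.15 Å for C6-C2 is 0.17 Å longer than the calculated value.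

Next question: how much bonding does C2 have on each side at the saddle point? A note on definitions for later: bond orders are Wiberg bond orders in the IAO basis and charges are IAO charges, at B3LYP-D3(BJ)/def2-SVP on the data set's geometries. The calculation gives C2-C4 with a bond order of 0.35 at the transition state and C6-C2 with a bond order of 0.41. On the share of change: C2-C4 has made 63% of its change in bond order, and C6-C2 has made 43% of its change in bond order. For the pair: the two forming and breaking bonds have made 53% of their change in bond order on average, and this is a central transition state. The two bonds of the chain come out as C6-C3 with a bond order of 1.52 at the transition state and C3-C4 with a bond order of 1.10. The charges I wanted to check are those of the ketene carbon and the migrating carbon, and the calculation gives a charge of 0.37 e on C6 and a charge of 0.06 e on C2.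

Now the energies. For the climb the calculation gives a 48.1 kcal/mol barrier in electronic energy at B3LYP-D3/TZVP in the gas phase (above the reactant as the data set optimised it on its own). On the barrier: the blind forecast of 29.0 kcal/mol for the barrier in electronic energy at B3LYP-D3/TZVP in the gas phase (above the reactant as the data set optimised it on its own) lies 19.1 kcal/mol under the calculated value. Between the two sides the calculation gives a -23.4 kcal/mol reaction energy in electronic energy at B3LYP-D3/TZVP in the gas phase (between the molecules of the two sides, each as the data set optimised it on its own). For the way back it gives a 71.5 kcal/mol reverse barrier in electronic energy at B3LYP-D3/TZVP in the gas phase (above the product as the data set optimised it on its own).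

The answer: a barrier of 48.1 kcal/mol in electronic energy at B3LYP-D3/TZVP in the gas phase (above the reactant as the data set optimised it on its own); a reaction energy of -23.4 kcal/mol in electronic energy at B3LYP-D3/TZVP in the gas phase (between the molecules of the two sides, each as the data set optimised it on its own).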